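`C1[C@@H](C(O)=O)C[N:4](CC1)Cc1oc(nn1)-c1c(O)cc(cc1)O.[CH2:9]([Br:3])C=C`

What does it cost, in energy, to attach the ring nitrogen N4 to C9 of the allyl bromide and drive bromide off?

The reaction as drawn is `C1[C@@H](C(O)=O)C[N:4](CC1)Cc1oc(nn1)-c1c(O)cc(cc1)O.[CH2:9]([Br:3])C=C>>C=C[CH2:9][N@+:4]1(Cc2nnc(-c3ccc(O)cc3O)o2)CCC[C@@H](C(=O)O)C1.[Br-:3]`.

What happens here is an SN2 attack on an alkyl halide by a tertiary amine.

Which bonds have to change? N4-C9 forms and C9-Br3 breaks, and those two bonds are the whole list. The product carries a formal positive charge on N4, which bears four carbon groups there, and bromide stands apart as an anion.

What sits around the reacting atoms? The substrate contains a saturated ring of six atoms, one of them a nitrogen. That nitrogen is N4. It also bears a methylene group linked to a five-membered ring with two nitrogens and one oxygen, and this ring carries a phenyl ring with two hydroxyl groups. A carboxylic acid group stands on a ring carbon one atom removed from N4. On the other partner, C9 is a methylene carbon bearing Br3 and a vinyl group.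

How long are the two bonds at the saddle point? The reactant has C9-Br3 measuring 1.97 Å at the reactant end. The transition state shows N4-C9 of length 2.07 Å and C9-Br3 at 2.62 Å in the transition state. The product has N4-C9 at 1.52 Å at the product end.

What angle do N4, C9 and Br3 make there? The computed structure has an angle N4-C9-Br3 of 162° in the transition state.

How much bonding do the two lengths correspond to? Here, Wiberg bond orders and charges were taken from GFN2-xTB. The saddle point has N4-C9 with a bond order of 0.32 in the transition structure, beside C9-Br3 with a bond order of 0.43.

Which partner gives charge, and which receives it? In the calculation, the substrate has given up charge at the transition state, and the allyl bromide has taken up charge at the transition state.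

That leaves the opening question of cost.

Behind both energies and geometries stands a neural network potential, OrbMol v2.

Throughout, counting starts at the complex of the two partners, with gas-phase electronic energy, save where noted.

Joining N4 to C9 and displacing bromide comes at a barrier of 25.3 kcal/mol. The path began from one initial conformer. The potential aims to copy ωB97M-V with def2-TZVPD.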